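The forecaster could see the two drawn structures, the bonds that change, and the level and medium at which an answer was wanted; it could see no number of the calculation. The reactant is `N/[CH:9]=[C:4]1/C[C:5](=O)[NH:1]C1`, a five-membered ring that holds N1 and the carbonyl carbon C5, with an exocyclic double bond from the ring atom C4 to C9, and C9 bears an amino group. The product is `N[CH:9]1[C:5](=O)C[C:4]12C[NH:1]2`, in which C4 is the spiro atom shared by a four-membered ring with the carbonyl group and a three-membered ring with N1. Between the two drawings C5-C9 forms, N1-C4 forms and N1-C5 breaks, while C4-C9 drops to a single bond. The four reacting atoms make a ring of four at the saddle point.

The forecaster reasoned that the amino group should make C9 a nucleophile toward C5 (a mistake, since the nucleophilic carbon of an enamine is the far one, here C4), and that N1 should let go of C5 and close onto C4. It reasoned that two small rings would have to be built, and that the stabilisation of the amide and of the enamine would be given up. The forecaster concluded that the product should lie above the reactant in energy, and that the barrier should be high. From the same argument the forecaster inferred that the transition state should look like the product and be late, with both forming bonds expected to be short and N1-C5 expected to be stretched. It expected the amino group and the carbonyl oxygen to help, but thought that neither could offset the cost. The forecaster pictured N1-C4 as the longer of the two new contacts, since it thought that the closure of the three-membered ring would come after the carbon-carbon attack.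

The geometry comes before the energies. The saddle point shows 2.12 Å for C5-C9 and 2.08 Å for N1-C4 and 2.46 Å for N1-C5 at the transition state. For the electronic description, charges are IAO charges and bond orders are Wiberg bond orders in the IAO basis, at B3LYP-D3(BJ)/def2-SVP on the data set's geometries. The calculation gives a C5-C9 bond order of 0.34 at the transition state, an N1-C4 bond order of 0.32 and an N1-C5 bond order of 0.25. The former double bond has a C4-C9 bond order of 1.31. On how far each forming bond has changed: C5-C9 stands at 36% of its change in bond order, and N1-C4 stands at 32% of its change in bond order. For the breaking bond, N1-C5 stands at 79% of its change in bond order. Over the set of bonds, on average the three forming and breaking bonds stand at 49% of their change in bond order. The charges found are 0.40 e on C5 and -0.60 e on N1.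

Now the energies, with their convention: what follows is electronic energy at B3LYP-D3/TZVP in the gas phase wherever nothing else is named, with each barrier counted from the reactant as the data set optimised it on its own. The RGD1 data set reports no path followed from this saddle point at a DFT level; it assigned the saddle point to this reaction with a trained classifier; the energies, at B3LYP-D3/TZVP, are the set's own, and the bond orders and charges are ours, at B3LYP-D3(BJ)/def2-SVP on the set's geometries. The calculation gives a barrier of 115.5 kcal/mol in electronic energy at B3LYP-D3/TZVP in the gas phase (above the reactant as the data set optimised it on its own). Between the two sides it gives a 50.5 kcal/mol reaction energy in electronic energy at B3LYP-D3/TZVP in the gas phase (between the molecules of the two sides, each as the data set optimised it on its own). For the back reaction the calculation gives a reverse barrier in electronic energy at B3LYP-D3/TZVP in the gas phase (above the product as the data set optimised it on its own) that comes to 65.0 kcal/mol.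

The verdicts can be taken item by item. On the height of the barrier: the blind forecast of 55.0 kcal/mol for the barrier in electronic energy at B3LYP-D3/TZVP in the gas phase (above the reactant as the data set optimised it on its own) came out 60.5 kcal/mol too low. On the carbon-carbon contact: the blind forecast of 1.95 Å for C5-C9 at the transition state came out 0.17 Å too short. On the nitrogen-carbon contact: the forecast of 2.05 Å for N1-C4 came out 0.03 Å too short, which counts as a hit. On the position of the saddle point: the blind forecast that the transition state would be late does not hold: this is a central transition state.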